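The structure to follow is `O=C(Cn1cc(C(=O)N2CCc3c(F)cccc3C2)c2cc(Br)ccc21)NC1[CH2:2][N:1]([C:5]([CH:4]=[CH2:7])=[O:6])[CH2:3]1`. Begin at the far end, at the fluorine on the benzene ring of a tetrahydroisoquinoline. The saturated ring of that unit holds a nitrogen, and this nitrogen is acylated by a carbonyl attached to an indole. The benzene ring of the indole carries bromine, and the indole nitrogen bears a methylene leading to a secondary amide. The nitrogen of that amide sits on a carbon of an azetidine ring. Across this ring lies N1, held between the ring methylenes C2 and C3 and bonded to C5. That carbon carries O6 and C4, and C4-C7 is the vinyl end of an acryloyl group. The molecule thus holds two tertiary amide groups, and the one followed here is the acryloyl group on the azetidine.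

The motion is a turn about the carbon-nitrogen bond in a tertiary amide. On one side of C5-N1 stand O6 and C4; on the other stand C2 and C3. OrbMol v2 (a neural network potential) produced both geometries and energies. The drawing leaves several questions open. Which ring methylene faces O6 at each end of the passage, and do the two ends differ in the azetidine or elsewhere? What happens to C5-N1 and to the geometry at N1 along the way? Does the vinyl end take part? What does the passage cost, and where does the end lie against the start?

The ring atoms come first. C3 and C2 trade places: C3 is on the side of O6 at the start, C2 at the end. The drawing makes C3 and C2 equivalent: the two ends differ only in how the rest is folded. Two torsions trace the passage through the three points. The dihedral angle O6-C5-N1-C3 runs from about -15° at the start to 58° at the saddle and to about 150° at the end. The torsion angle O6-C5-N1-C2 reads -44° at the transition state, against about -140° at the start and about 10° at the end. At the saddle point C3 and C2 straddle the carbonyl plane and lean toward O6.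

The bonds at C5 and the atom N1 come next. At the saddle point C5-N1 reads 1.44 Å; it is 1.37 Å at the start and 1.36 Å at the end. At the saddle point C5-O6 is 1.21 Å; it is 1.22 Å at the start and 1.22 Å at the end. The total of the bond angles around N1 reads about 320° at the saddle point, against 344° at the start and 350° at the end. OrbMol v2 imitates ωB97M-V in def2-TZVPD.

The vinyl end has its own part in the event. A turn about C4-C5 comes with the motion. At the start the twist about C4-C5 (zero when flat) is about 35°, at the transition state about 10°, at the end about 40°. C5-C4 passes from 1.49 Å through 1.48 Å at the saddle to 1.49 Å.

The energies complete the account. The measure is gas-phase electronic energy, from the first minimum, except where stated. The passage requires a 12.5 kcal/mol barrier in electronic energy and a barrier of 12.8 kcal/mol in free energy (298 K, one atmosphere, low modes treated after Grimme). The path was followed from one starting conformer. The step ends 3.5 kcal/mol above its start in electronic energy. In free energy at 298 K, the end minus the start is 3.4 kcal/mol. The same profile gives a return barrier of 9.0 kcal/mol in electronic energy. Just one of the two ways over the top was computed.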